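I start from the drawing: `O=[CH:6]O.C[C:4](O)=[C:5](C)C>>C[C:4](O)([C:6](=O)O)[CH:5](C)C`. The forecaster's first thought was of one single motion. It pictured C6-H6 breaking while C4-C6 and C5-H6 form. It expected C6, H6, C5 and C4 to stand in a four-membered quadrilateral at the transition state. The forecaster reasoned that a four-center addition of a sigma bond across a double bond is disfavored by orbital symmetry. It concluded that the barrier should be intrinsically high for that reason. The forecaster thought that polarity might soften this somewhat. It argued that C4 attacking C6 while H6 moves to C5 would have some charge complementarity. It also reasoned that the double bond would be polarized the wrong way for a clean hydride picture. The forecaster concluded that the barrier should belong with thermally forbidden four-center processes.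

The forecaster then turned to the geometry. It expected the hydrogen transfer to be the advanced part. It expected the carbon-carbon bond to lag. C5-H6 should still be stretched from its final length, the forecaster reasoned. C4-C6 should be clearly longer than the product bond, it thought. The forecaster reasoned that both forming bonds should be partly made at the saddle point. It assumed that the double bond should be partly gone there. The forecaster concluded that the transition state should be neither early nor late but central.

Now I leave the guessing and read the structures myself. C4 bears a methyl group and a hydroxyl group. C5 bears two methyl groups. C6 bears a doubly bonded oxygen, a hydroxyl group and H6. Two bonds form and one breaks. C4-C5 drops to a single bond. Partner A is `O=[CH:6]O`, which bears C6 and H6, and partner B is `C[C:5](C)=[C:4](C)O`, which bears C4 and C5.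

I go to the saddle point. The optimised structure has a single imaginary frequency of 1000i cm-1. Of the stretching of the three forming and breaking bonds in the imaginary mode, C5-H6 makes up 72%. I commit to the arriving hydrogen next. The calculation places C5-H6 at 1.74 Å at the transition state. The forecast of 1.55 Å for C5-H6 was 0.19 Å too short. The end of the path has C5-H6 at 1.11 Å at the product end of the path.

The new carbon-carbon bond comes next. In the same structure stands C4-C6 at 1.66 Å at the transition state. The forecast of 2.15 Å for C4-C6 was 0.49 Å too long. The path ends with C4-C6 at 1.53 Å at the product end of the path. The breaking bond remains. I note C6-H6 at 1.11 Å at the reactant end of the path, and then C6-H6 at 1.21 Å at the transition state.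

Lengths need a yardstick. By bond order is meant the Wiberg bond order in the IAO basis, by charge the IAO charge, at B3LYP-D3(BJ)/def2-SVP. The saddle point carries C5-H6 with a bond order of 0.18 at the transition state and C4-C6 with a bond order of 0.71. Beside them I put C6-H6 with a bond order of 0.68 and C4-C5 with a bond order of 1.04. I convert these into progress. C4-C6 has made 77% of its change in bond order. C5-H6 has made 19% of its change in bond order. C6-H6 has made 24% of its change in bond order. The forecast that the hydrogen transfer would lead and the carbon-carbon bond would lag does not hold: C4-C6 is ahead. On average the three forming and breaking bonds stand at 40% of their change in bond order. The blind forecast that the transition state would be central does not hold: the transition state is early. Along the path the bonds change in one stage.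

Charge is my next stop. I pair each atom with itself. At C5 the calculation has -0.06 e on C5 at the reactant end of the path and 0.22 e on C5 at the transition state. At C6 it has 0.41 e on C6 at the reactant end of the path and 0.36 e on C6 at the transition state. Partner A has taken up 0.37 e of charge at the transition state. Partner B has given up 0.37 e of charge at the transition state.

Only now do I ask for the price. Energies are given in electronic energy at ωB97M-V/def2-TZVP//B3LYP-D3(BJ)/def2-SVP in the gas phase, unless something else is named, and a barrier is counted from the complex of the two partners. Bending each partner into its saddle-point shape has a cost. The calculation finds an electronic distortion energy of partner A of 48.5 kcal/mol at B3LYP-D3(BJ)/def2-SVP in the gas phase. Beside it stands an electronic distortion energy of partner B of 24.1 kcal/mol at B3LYP-D3(BJ)/def2-SVP in the gas phase. Against these I set an electronic interaction energy of -17.9 kcal/mol between the two distorted partners at the transition state at B3LYP-D3(BJ)/def2-SVP in the gas phase. The step as a whole ends with a reaction energy of -16.0 kcal/mol in electronic energy between the minima at the two ends of the path at ωB97M-V/def2-TZVP//B3LYP-D3(BJ)/def2-SVP in the gas phase. I take the barriers one at a time. One entry is a barrier of 54.8 kcal/mol in electronic energy above the separated molecules at B3LYP-D3(BJ)/def2-SVP in the gas phase. The other is a barrier of 67.2 kcal/mol in electronic energy above the complex of the two partners at ωB97M-V/def2-TZVP//B3LYP-D3(BJ)/def2-SVP in the gas phase. The blind forecast of 52.0 kcal/mol for the barrier in electronic energy above the complex of the two partners at ωB97M-V/def2-TZVP//B3LYP-D3(BJ)/def2-SVP in the gas phase was 15.2 kcal/mol too low.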